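We start with what the forecaster could see: the drawn structures, the bonds that change, the level, the medium and the question asked. What it could not see is any number from the calculation. Let us write the step on the board: `C[S:4]C1CC1.Fc1cc(F)cc([C:5](=[O:6])[O:1][OH:9])c1>>C[S@@:4](C1CC1)=[O:9].Fc1cc(F)cc([C:5]([OH:6])=[O:1])c1`. As drawn, from left to right, this step is an oxidation of a sulfide or thiophene at sulfur by a peracid. Partner A is `C[S:4]C1CC1`, which bears S4, and partner B is `[O:6]=[C:5]([O:1][OH:9])c1cc(F)cc(F)c1`, which bears O1, H9, C5, O6 and O9.

Let us read the drawing together. In partner A, S4 carries a methyl group and a cyclopropyl ring. In partner B, C5 is double-bonded to O6 and single-bonded to O1, O1 is bonded to O9, and O9 bears H9. C5 also carries a benzene ring with two fluorine atoms. Two bonds must form, S4-O9 and H9-O6, and two must break, O9-H9 and O9-O1. On the way, O1-C5 rises to a double bond and C5-O6 drops to a single bond.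

The forecaster reasoned that the lone pair on S4 would attack O9 and that the weak O9-O1 bond would break in the same motion. It reasoned that H9 would pass onto O6 in that motion too. The forecaster reasoned that the two fluorine atoms would make O9 more electrophilic and that they would lower the barrier. It thought that the methyl and cyclopropyl groups would leave S4 a reasonably good nucleophile. It reasoned that the gas phase would offer no solvent to stabilize a polar transition state. The forecaster inferred a figure for the barrier from these points. The forecaster pictured O9-O1 as clearly stretched and S4-O9 as still long at the saddle point. The forecaster reasoned that the bond changes would stand near the middle of their course. It assumed that a somewhat exothermic reaction would tilt this slightly toward the reactants. It concluded that the transition state would be central.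

Now we turn to the calculation, on these terms: the level is ωB97M-V/def2-TZVP//B3LYP-D3(BJ)/def2-SVP in the gas phase and the energies are given in electronic energy, unless something else is named; a barrier is counted from the complex of the two partners. How high is the climb? The calculation gives a 17.2 kcal/mol barrier in electronic energy above the complex of the two partners at ωB97M-V/def2-TZVP//B3LYP-D3(BJ)/def2-SVP in the gas phase. The blind forecast of 12.0 kcal/mol for the barrier in electronic energy above the complex of the two partners at ωB97M-V/def2-TZVP//B3LYP-D3(BJ)/def2-SVP in the gas phase lies 5.2 kcal/mol under the calculated value. Across the whole step we then have a reaction energy of -55.5 kcal/mol in electronic energy between the minima at the two ends of the path at ωB97M-V/def2-TZVP//B3LYP-D3(BJ)/def2-SVP in the gas phase.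

What does reaching the saddle point cost each partner? The electronic distortion energy of partner A at B3LYP-D3(BJ)/def2-SVP in the gas phase, 0.6 kcal/mol, is smaller than that of partner B, 20.0 kcal/mol. On the other side of the ledger stands an electronic interaction energy of -21.0 kcal/mol between the two distorted partners at the transition state at B3LYP-D3(BJ)/def2-SVP in the gas phase. Which orbital pair do we look at? The gap from the HOMO of partner A to the LUMO of partner B at B3LYP-D3(BJ)/def2-SVP, 3.6 eV, is smaller than the gap from the HOMO of partner B to the LUMO of partner A at B3LYP-D3(BJ)/def2-SVP, 8.8 eV.

We need one more convention on the board: by bond order is meant the Wiberg bond order in the IAO basis, by charge the IAO charge, at B3LYP-D3(BJ)/def2-SVP. How much charge crosses between the partners? Partner A has given up 0.37 e of charge at the transition state, and partner B has taken up 0.37 e of charge at the transition state. On the sulfur atom we can follow it directly, with 0.13 e on S4 at the reactant end of the path and 0.37 e on S4 at the transition state.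

Now the geometry, beginning with the new bond to sulfur. The sulfoxide ends up with an S4-O9 distance of 1.53 Å at the product end of the path. The optimised saddle point has an S4-O9 distance of 2.25 Å at the transition state. The forecast of 2.05 Å for S4-O9 is 0.20 Å shorter than the calculated value. The peroxide link starts from an O9-O1 distance of 1.42 Å at the reactant end of the path, and the saddle point has an O9-O1 distance of 1.76 Å at the transition state. The forecast of 1.85 Å for O9-O1 is 0.09 Å longer than the calculated value and counts as a hit. For the proton, H9-O6 at the transition state, 1.74 Å, is longer than O9-H9, 0.99 Å.

What remains is the look of the path and of its saddle point. The path has a single stage. Which bonds move in which sequence? Along the path S4-O9 changes before H9-O6, and along the path O9-O1 changes before H9-O6. Along the path H9-O6 and O9-H9 change together. How far has each bond come? S4-O9 has covered 32% of the way to its product bond order at the transition state, and O9-O1 has covered 41% of the way to its product bond order. H9-O6 has covered 11% of the way to its product bond order, and O9-H9 has covered 0% of the way to its product bond order. The four forming and breaking bonds have made 21% of their change in bond order on average. The blind forecast that the transition state would be central does not hold: this is an early transition state.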